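A: Here is the step as drawn: `CC(C)c1ccc[c:1]([C:9](=O)[N:5]=[N+:2]=[N-:7])c1>>CC(C)c1ccc[c:1]([N:5]=[C:9]=O)c1.[N:2]#[N:7]`. The bond to make is C1-N5, and the bonds to break are C1-C9 and N5-N2.

B: That is one bond made and two broken. Which atoms are we talking about?

A: C1 is the ring carbon that carries the acyl azide group. C9 is the carbonyl carbon, bonded to C1, to its oxygen and to N5. N5, N2 and N7 are the three azide nitrogens in a row, with N5 on the carbonyl carbon and N7 at the free end.

B: So the ring carbon changes partner?

A: Yes. C1 starts on C9 and ends on N5, and N2 departs from N5 and takes N7 with it.

B: What becomes of C9, then? It starts with a bond to the ring and ends with none.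

A: C9 keeps its oxygen and keeps N5. In `CC(C)c1ccc[c:1]([N:5]=[C:9]=O)c1`, C9-N5 rises to a double bond, and the isocyanate group stands on the ring through nitrogen.

B: And the two nitrogens that depart?

A: N2 and N7 leave as `[N:2]#[N:7]`. In the azide, N2-N7 is drawn as a double bond, with a formal plus on N2 and a formal minus on N7. In the small product the same two atoms share a triple bond and neither bears a formal charge.

B: Does the isopropyl group take part?

A: It is drawn the same on both sides. One ring carbon stands between its point of attachment and C1, and the six-membered ring stays whole. One molecule goes in and two come out.

B: How high is the barrier to all this?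

A: Energies are electronic, at B3LYP-D3(BJ)/def2-SVP; the barrier is counted from the minimum at the reactant end of the path; each number in a solvent rests on single points at the gas-phase geometries and is set against the gas phase; 0.5 kcal/mol or less counts as about the same. For this one saddle point the calculation finds a barrier of 40.9 kcal/mol in the gas phase.

B: Acetonitrile lowers the barrier by 2.5 kcal/mol in the conductor-like model and lowers it by 1.9 kcal/mol in SMD.

A: Toluene lowers the barrier by 1.4 kcal/mol in the conductor-like model and lowers it by 0.7 kcal/mol in SMD.

B: In the conductor-like model the barrier comes out 1.1 kcal/mol lower in acetonitrile than in toluene.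

A: Charges are IAO charges.

B: The labelled atoms are, as drawn, the ring carbon C1, the carbonyl carbon C9 and the azide nitrogens N5, N2 and N7, and at them C1-N5 forms, C1-C9 and N5-N2 break, C9-N5 rises to a double bond and N2-N7 rises to a triple bond.

A: At the transition state the labelled atoms bear 0.38 e less charge, signs aside, than at the reactant end of the path. Take 100 steps computed alike whose labelled atoms bear over 0.10 e less charge, signs aside, at the transition state: acetonitrile in the conductor-like model lowers the barrier in 31 of them, leaves it about the same in 36 and raises it in 33; this step is among the 31 with the lower barrier; in SMD acetonitrile lowers this step's barrier. With the geometries unchanged, a better level, ωB97M-V/def2-TZVP, gives this step a gas-phase barrier of 31.8 kcal/mol.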